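Start with the groups on the reacting atoms, which you can read straight off the drawing: `C/[CH:7]=[N+:3](/C)[O-:1].C[C:5]([N+](=O)[O-])=[CH2:6]>>C[C@@H:7]1[N:3](C)[O:1][C@:5](C)([N+](=O)[O-])[CH2:6]1`. The step drawn here, read from left to right, is a 1,3-dipolar cycloaddition of a nitrone to an alkene.

What do you see on the nitrone? C7 carries one hydrogen and a methyl group, and a double bond joins it to N3. N3 carries a methyl group of its own and the oxygen O1, with a formal positive charge on N3 and a formal negative charge on O1. And on the alkene? Its double bond joins C5 to C6. C5 bears a methyl group and a nitro group, while C6 is a methylene end with two hydrogens. Now turn to the right-hand side, where you find one molecule. Which bonds are new there? C7-C6 forms, and O1-C5 forms. What has changed among the double bonds you just met? C7-N3 drops to a single bond, and C6-C5 drops to a single bond. You can trace a ring of five atoms in the product: C7, N3, O1, C5 and C6. N3 and O1 carry no formal charge on this side, and C7 and C5 are drawn with a defined configuration.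

All energies are electronic energies in the gas phase; the geometries come from B3LYP-D3(BJ)/def2-SVP and stay the same at both levels; each reaction energy is taken between the separate, relaxed molecules of the two sides. At B3LYP/def2-SVP this step's reaction energy is -27.3 kcal/mol; at B3LYP-D3(BJ)/def2-SVP it is -34.0 kcal/mol, a shift of -6.7 kcal/mol. Within the class, over 482 counted steps, the shift has its median at -7.4 kcal/mol; -9.0 kcal/mol to -6.1 kcal/mol holds eight of ten; among those counted, this step lies inside that span. For a further step in this class, the reaction energy at B3LYP-D3(BJ)/def2-SVP is estimated as the one at B3LYP/def2-SVP less 7.4 kcal/mol, allowing 1.6 kcal/mol, that span's farthest reach from its median; it is the shift's spread that the margin measures: how near either level comes to the true value is another matter. Applied to this step, the rule turns -27.3 kcal/mol into -34.7 kcal/mol (less 7.4 kcal/mol), against -34.0 kcal/mol at B3LYP-D3(BJ)/def2-SVP, a gap of 0.7 kcal/mol, inside the margin.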